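Start with what you can read off the drawing, `O=[N+]([O-])/[CH:5]=[CH:1]/[CH:4]=[CH2:8].CC(=O)OC[CH:3]=[O:2]>>CC(=O)OC[C@H:3]1[CH2:8][CH:4]=[CH:1][C@@H:5]([N+](=O)[O-])[O:2]1`. Which groups sit on the reacting atoms? On one side you have a chain of four carbons, C5, C1, C4 and C8: C5 carries the nitro group, and C8 is a bare methylene end. On the other side stands an aldehyde: C3 is double-bonded to O2 and carries the acetoxymethyl group. Which bonds must form? C8-C3 and C5-O2. What happens to the rest? C3-O2 drops to a single bond, C1-C5 and C8-C4 each drop to a single bond, and C4-C1 rises to a double bond. As drawn, from left to right, this step is a hetero-Diels-Alder reaction of a diene with a heterodienophile. At the saddle point the reacting atoms form a ring of six atoms, and the shape is endo, with the acetoxymethyl group as the reference.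

You find the saddle point and the minima on both sides optimised at B3LYP-D3(BJ)/def2-SVP, and each other level here is a single point on those geometries. So two questions are open for you. What does each other level do to the barrier of this step? And how high is the barrier at each level? Before any number, one convention: unless the sentence names something else, read every energy as electronic energy at B3LYP-D3(BJ)/def2-SVP in the gas phase and every barrier as measured from the separated molecules.

Take the shifts first. Begin with the level whose name differs in the basis set alone. With B3LYP-D3(BJ)/def2-SVP as the reference, B3LYP-D3(BJ)/6-31G(d)//B3LYP-D3(BJ)/def2-SVP moves the barrier, counted from the separated molecules, by no more than 0.2 kcal/mol, in electronic energy in the gas phase: the two values count as about the same. Next you swap functional and basis set at once: with B3LYP-D3(BJ)/def2-SVP as the reference, M06-2X/6-311+G(d,p)//B3LYP-D3(BJ)/def2-SVP gives a barrier, counted from the separated molecules, that is 5.9 kcal/mol higher, in electronic energy in the gas phase. Two levels remain. With B3LYP-D3(BJ)/def2-SVP as the reference, ωB97M-V/def2-TZVP//B3LYP-D3(BJ)/def2-SVP gives a barrier, counted from the separated molecules, that is 7.0 kcal/mol higher, in electronic energy in the gas phase. And for the remaining one, with B3LYP-D3(BJ)/def2-SVP as the reference, ωB97X-D/def2-TZVP//B3LYP-D3(BJ)/def2-SVP gives a barrier, counted from the separated molecules, that is 8.8 kcal/mol higher, in electronic energy in the gas phase.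

Now the barriers themselves, in the same order. Your reference is a 19.6 kcal/mol barrier at B3LYP-D3(BJ)/def2-SVP in the gas phase, in electronic energy, above the separated molecules. The basis-set swap brings a 19.8 kcal/mol barrier at B3LYP-D3(BJ)/6-31G(d)//B3LYP-D3(BJ)/def2-SVP in the gas phase, in electronic energy, above the separated molecules. Then you have a 25.5 kcal/mol barrier at M06-2X/6-311+G(d,p)//B3LYP-D3(BJ)/def2-SVP in the gas phase, in electronic energy, above the separated molecules. Next stands a 26.6 kcal/mol barrier at ωB97M-V/def2-TZVP//B3LYP-D3(BJ)/def2-SVP in the gas phase, in electronic energy, above the separated molecules. The list closes with a 28.4 kcal/mol barrier at ωB97X-D/def2-TZVP//B3LYP-D3(BJ)/def2-SVP in the gas phase, in electronic energy, above the separated molecules.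

And the two ends of the step? Keep the same order of levels. The reference level has a -31.7 kcal/mol reaction energy at B3LYP-D3(BJ)/def2-SVP in the gas phase, in electronic energy, between the separate, relaxed molecules of the two sides. Beside it you can set a -30.0 kcal/mol reaction energy at B3LYP-D3(BJ)/6-31G(d)//B3LYP-D3(BJ)/def2-SVP in the gas phase, in electronic energy, between the separate, relaxed molecules of the two sides. Then comes a -33.4 kcal/mol reaction energy at M06-2X/6-311+G(d,p)//B3LYP-D3(BJ)/def2-SVP in the gas phase, in electronic energy, between the separate, relaxed molecules of the two sides. Next you read a -30.8 kcal/mol reaction energy at ωB97M-V/def2-TZVP//B3LYP-D3(BJ)/def2-SVP in the gas phase, in electronic energy, between the separate, relaxed molecules of the two sides. The list closes with a -27.8 kcal/mol reaction energy at ωB97X-D/def2-TZVP//B3LYP-D3(BJ)/def2-SVP in the gas phase, in electronic energy, between the separate, relaxed molecules of the two sides.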